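Read as drawn, `C[C:5](=[O:6])[CH-:8][N+:7]#[C:2]c1ncco1>>C[c:5]1[o:6][c:2](-c2ncco2)[n:7][cH:8]1` carries an oxazole ring on C2 and a methyl group on C5. As drawn, from left to right, this step is a ring closure of a C-acyl nitrile ylide to an oxazole. The left side is a single molecule, `C[C:5](=[O:6])[CH-:8][N+:7]#[C:2]c1ncco1`, whose one ring is the oxazole on C2. That substituent is attached through the ring carbon that lies between the ring's nitrogen and its oxygen. C5 is a ketone carbon, double-bonded to O6, and it is bonded to C8, the carbon drawn with a formal negative charge and one hydrogen. Next to C8 stands N7, drawn with a formal positive charge and triple-bonded to C2. The right side is again a single molecule, `C[c:5]1[cH:8][n:7][c:2](-c2ncco2)[o:6]1`, uncharged as drawn, with two oxazole rings joined through C2. The new bond is C2-O6, between the carbon at the end of the chain and the carbonyl oxygen. It closes a five-membered ring of C2, N7, C8, C5 and O6. No bond between two labelled atoms breaks outright. In the Kekulé drawing of the product, C5-O6 drops to a single bond, C8-C5 rises to a double bond, and C2-N7 drops from a triple to a double bond. The formal charges on C8 and N7 are gone on the right side. Throughout this class one molecule becomes another; the geometries, the harmonic frequencies and the energies all come from one level, B3LYP-D3(BJ)/def2-SVP in the gas phase; a reaction energy here is the product side's energy less the reactant side's, taken between the reactant and the product, each at its lowest located minimum; 298.15 K, every species an ideal gas at 1 atm; the entropy term means minus the temperature times the entropy of the product side less that of the reactant side, so lost entropy shows as a plus. This step's reaction energy: -40.5 kcal/mol in electronic energy, -36.3 kcal/mol in free energy; the correction is +4.2 kcal/mol. This correction is made of +1.5 kcal/mol in zero-point energy and thermal enthalpy and +2.7 kcal/mol in the entropy term. Over all 17,607 computed steps in which one molecule becomes another, whatever their class, none larger than 26 non-hydrogen atoms, the corrections have their median at +0.1 kcal/mol; -1.6 kcal/mol to +3.1 kcal/mol holds four in five; so the rule by the count of molecules reads, for a step of no known class: its electronic reaction energy unchanged, with 3.0 kcal/mol as the margin. +4.0 kcal/mol is the median correction of 54 counted steps of this one class; four in five of them lie from +2.9 kcal/mol to +4.7 kcal/mol; this step's own correction lies inside that range. To estimate the reaction energy in free energy of a further step of this class, add 4.0 kcal/mol to its electronic reaction energy and allow a margin of 1.1 kcal/mol, and at least four in five of the counted corrections lie that near the median; it is the correction's spread that the margin measures: how accurate the reaction energy is at this level is another matter. Worked on this step, the rule by the count of molecules keeps -40.5 kcal/mol; the calculation has -36.3 kcal/mol; the two lie 4.2 kcal/mol apart, outside the count's margin of 3.0 kcal/mol. By the class's rule the estimate is -40.5 kcal/mol plus 4.0 kcal/mol, or -36.5 kcal/mol: a gap of 0.2 kcal/mol to the computed -36.3 kcal/mol, inside that rule's margin of 1.1 kcal/mol; of the two the class's rule lands nearer. With the geometries unchanged, a better level, ωB97M-V/def2-TZVP, gives this step an electronic reaction energy of -48.4 kcal/mol.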